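`[N-:8]=[N+:3]=[O:6].CC(C)(C)O[C:9](C)=[CH2:1]`

Find O6-C1 and N8-C9 in this drawing, the two bonds you have to make: `[N-:8]=[N+:3]=[O:6].CC(C)(C)O[C:9](C)=[CH2:1]>>CC(C)(C)O[C@:9]1(C)[N:8]=[N:3][O:6][CH2:1]1`. As drawn, from left to right, this step is a 1,3-dipolar cycloaddition of nitrous oxide to an alkene. What are the two molecules? On the left you have nitrous oxide, `[N-:8]=[N+:3]=[O:6]`, a chain of three atoms: N8 at one end with a formal negative charge, N3 in the middle with a formal positive charge, and O6 at the other end, double-bonded to N3. The alkene is `[CH2:1]=[C:9](C)OC(C)(C)C`. What sits at its reacting atoms? C1 is a methylene end with two hydrogens. C9 carries a methyl group and a tert-butoxy group, bound through its oxygen. Which drawn bonds give way? O6-N3 drops to a single bond, and C1-C9 drops to a single bond. What do you get? A new five-membered ring of C1, O6, N3, N8 and C9, with the formal charges gone. C9 is now a stereocentre bearing the methyl group, the tert-butoxy group, N8 and C1. The geometries come from B3LYP-D3(BJ)/def2-SVP; the barriers, electronic energies in the gas phase, count from the separated molecules. From B3LYP-D3(BJ)/def2-SVP to B3LYP-D3(BJ)/def2-TZVP this step's barrier goes from 28.1 kcal/mol to 31.6 kcal/mol: by +3.5 kcal/mol. Of its class 284 steps are computed alike: for them that move has a median of +3.4 kcal/mol, and eight of ten lie between +3.0 kcal/mol and +4.0 kcal/mol: this step lies inside that span. For a next step computed alike expect the barrier at B3LYP-D3(BJ)/def2-TZVP within 0.6 kcal/mol of its barrier at B3LYP-D3(BJ)/def2-SVP plus the class's median: among the steps counted the allowance covered eight of ten or more. Taken as it is, this step's barrier at B3LYP-D3(BJ)/def2-SVP misses the one at B3LYP-D3(BJ)/def2-TZVP by 3.5 kcal/mol; the sum comes to 31.5 kcal/mol with the median, 0.1 kcal/mol away: within the allowance. This step is itself among the 284 steps counted.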